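The (trimethylsilyl)methyl member is drawn as `C[Si](C)(C)C[C:5](=O)[O:3]/[CH:9]=[CH:8]\[CH:2]=[N:6]\C>>C[Si](C)(C)C[C:5](=O)[N:6](C)/[CH:2]=[CH:8]\[CH:9]=[O:3]`, and the 4-cyanophenyl member as `C/[N:6]=[CH:2]/[CH:8]=[CH:9]\[O:3][C:5](=O)c1ccc(C#N)cc1>>C[N:6](/[CH:2]=[CH:8]\[CH:9]=[O:3])[C:5](=O)c1ccc(C#N)cc1`. One class holds both reactions shown: taken from left to right as drawn, either one is a 1,5-shift of an acyl group from oxygen to nitrogen.

The single change between the two structures is the group on C5: a (trimethylsilyl)methyl group in the (trimethylsilyl)methyl member, a 4-cyanophenyl group in the 4-cyanophenyl member. On the left-hand side of each reaction stands an open chain with an imine at one end and an enol ester at the other: N6 carries a methyl group and is double-bonded to C2, C2 is joined to C8, C8 is double-bonded to C9, and C9 bears O3, which is acylated by C5. On the right-hand side stands an amide with an aldehyde at the end of its chain: N6 carries C5 beside the methyl group, and O3 is the carbonyl oxygen on C9.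

The right-hand side has the new bond N6-C5, and O3-C5 is lost. Along the chain, C2-C8 rises to a double bond and C9-O3 rises to a double bond, while N6-C2 drops to a single bond and C8-C9 drops to a single bond.

The changed group sits on C5 on both sides, directly on an atom whose bonds change. In the (trimethylsilyl)methyl member a methylene carbon joins C5 to the silicon atom, which lies two bonds from C5. In the 4-cyanophenyl member a ring carbon is bonded to C5, and the cyano group stands para to that carbon.

One definition serves both members: right-hand side less left-hand side, taken between the reactant and the product, each at its lowest located minimum; lower means further towards the negative; at 1.0 kcal/mol or less apart, two reaction energies are too close to call; structures are not part of the comparison: reactants and products are those optimised at B3LYP-D3(BJ)/def2-SVP for both levels; the four reaction energies are electronic energies, computed for the gas phase. Taken at B3LYP/def2-SVP, the reaction energy is -2.6 kcal/mol in the (trimethylsilyl)methyl member's case and 0.2 kcal/mol in the 4-cyanophenyl member's, so that the (trimethylsilyl)methyl member lies 2.8 kcal/mol lower. For the reaction energy at B3LYP-D3(BJ)/def2-SVP the calculation returns -6.1 kcal/mol for the (trimethylsilyl)methyl member and -5.6 kcal/mol for the 4-cyanophenyl member: a difference of 0.5 kcal/mol, too close to call. The 4-cyanophenyl member's reaction energy less the (trimethylsilyl)methyl member's equals the energy of an exchange on paper, in which the 4-cyanophenyl member's reaction runs forwards and the (trimethylsilyl)methyl member's backwards. The step from B3LYP/def2-SVP to B3LYP-D3(BJ)/def2-SVP changes the reaction energy of the (trimethylsilyl)methyl member by -3.5 kcal/mol and that of the 4-cyanophenyl member by -5.8 kcal/mol; with its sign, the difference is +2.8 kcal/mol before and +0.5 kcal/mol after the change, 2.3 kcal/mol apart. From 149 reactions of this class 170 pairs were formed and counted: one reaction energy shifts by 2.9 kcal/mol and a pair's difference by 0.6 kcal/mol (median sizes); in eight pairs out of ten the difference changes by 2.2 kcal/mol at most; a lower member is named at B3LYP/def2-SVP in 112 pairs; at B3LYP-D3(BJ)/def2-SVP that member stays lower in 101, gives way in none, and the call is too close in 11; that count includes this pair. Given a further pair from this class, the difference at B3LYP/def2-SVP is kept as the estimate at B3LYP-D3(BJ)/def2-SVP, with 2.2 kcal/mol either way covering eight cases out of ten; in 101 of the 112 ranked pairs the lower member stays the same; for a single reaction energy the median shift is 2.9 kcal/mol, two times the difference's 0.6 kcal/mol or more; the accuracy of either level is not what these counts test. Held against that rule, this pair's difference changes by 2.3 kcal/mol, outside the rule's 2.2 kcal/mol; the (trimethylsilyl)methyl member lies lower at B3LYP/def2-SVP, while at B3LYP-D3(BJ)/def2-SVP no lower member can be named.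

How often such an estimate holds was counted on some computed cases of the class; for further cases it may hold less often.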